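Let us stand where the forecaster stood. It could see the structures, the bonds that change, the level, the medium and the question, and it could see no number from any calculation. So we write on the board what it had: `C1CCC([NH2+:5][BH3-:9])C1.[CH2:7]=[O:6]>>C1CCC([NH:5][BH2:9])C1.[CH3:7][OH:6]`. The step drawn here, read from left to right, is a transfer of two hydrogens from an amine borane to a carbonyl group. Partner A is `[BH3-:9][NH2+:5]C1CCCC1`, which bears H5, H9, N5 and B9, and partner B is `[CH2:7]=[O:6]`, which bears O6 and C7.

Let us read the drawing slowly. In partner A, N5 carries H5 and the cyclopentyl ring and is bonded to B9, and B9 carries H9 among its hydrogens. N5 has a formal positive charge and B9 a formal negative one, and on the right of the arrow both are neutral. In partner B, C7 is doubly bonded to O6. On the right, the former H5 sits on O6 and the former H9 sits on C7. H5-O6 and H9-C7 form, while H5-N5 and B9-H9 break. That makes two bonds formed and two broken, with both hydrogens leaving partner A for partner B.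

What can be reasoned from this alone? The forecaster reasoned that boron was the less electronegative partner, so H9 would carry hydridic character and would migrate to the electrophilic carbon C7. It reasoned that H5 would be protic because the nitrogen carried a formal positive charge. The forecaster judged that formaldehyde would be very reactive, but it also expected an intrinsic cost because two bonds would break while two formed. The forecaster concluded with an estimate for the barrier above the complex of the two partners. The forecaster pictured a transition state that would be central. It expected B9-H9 to be stretched there and H9-C7 to be a bit longer than that.

Now we open the calculation and begin with the shape of the path. The path runs in one stage, and the saddle point has a single imaginary frequency of 658i cm-1. We can look inside that mode. H9-C7 makes up 40% of the stretching of the four forming and breaking bonds in the imaginary mode, and H5-O6 makes up 29% of the stretching of the four forming and breaking bonds in the imaginary mode. B9-H9 makes up 17% of the stretching of the four forming and breaking bonds in the imaginary mode, and H5-N5 makes up 14% of the stretching of the four forming and breaking bonds in the imaginary mode.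

Where does H9 stand at the saddle point? On the boron side we begin with a B9-H9 distance of 1.23 Å at the reactant end of the path, and the optimised structure has a B9-H9 distance of 1.37 Å at the transition state. The forecast of 1.38 Å for B9-H9 came out 0.01 Å too long, which counts as a hit. For the carbon that receives H9, the path ends with an H9-C7 distance of 1.11 Å at the product end of the path, and the saddle point shows an H9-C7 distance of 1.40 Å at the transition state. The forecast of 1.45 Å for H9-C7 came out 0.05 Å too long, which counts as a hit.

And the other hydrogen? On the nitrogen side we start from an H5-N5 distance of 1.03 Å at the reactant end of the path and arrive at an H5-N5 distance of 1.13 Å at the transition state. On the oxygen side the saddle point has an H5-O6 distance of 1.39 Å, and the path ends with an H5-O6 distance of 0.97 Å at the product end of the path.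

Now we need energies, and one convention for all of them: energies are given in electronic energy at ωB97M-V/def2-TZVP//B3LYP-D3(BJ)/def2-SVP in the gas phase, unless something else is named, and a barrier is counted from the complex of the two partners. Bringing the two partners into the saddle-point geometry has its price: the electronic distortion energy of partner A at B3LYP-D3(BJ)/def2-SVP in the gas phase, 17.8 kcal/mol, is larger than that of partner B, 11.8 kcal/mol. Against that price stands an electronic interaction energy of -33.6 kcal/mol between the two distorted partners at the transition state at B3LYP-D3(BJ)/def2-SVP in the gas phase. For the step from one end to the other, we write down a -21.5 kcal/mol reaction energy in electronic energy between the minima at the two ends of the path at ωB97M-V/def2-TZVP//B3LYP-D3(BJ)/def2-SVP in the gas phase. For the climb itself, the calculation has a barrier of 11.4 kcal/mol in electronic energy above the complex of the two partners at ωB97M-V/def2-TZVP//B3LYP-D3(BJ)/def2-SVP in the gas phase. The blind forecast of 21.0 kcal/mol for the barrier in electronic energy above the complex of the two partners at ωB97M-V/def2-TZVP//B3LYP-D3(BJ)/def2-SVP in the gas phase came out 9.6 kcal/mol too high.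

That leaves the look of the transition state, and here we need one more convention: the charges are IAO charges and the bond orders are of Wiberg's kind, in the IAO basis, at B3LYP-D3(BJ)/def2-SVP. Let us put the bonds on the board in pairs. Around the two departing hydrogens, the bond order of B9-H9 at the transition state, 0.52, is smaller than that of H5-N5, 0.62. On the receiving side, the bond order of H5-O6 at the transition state, 0.27, is smaller than that of H9-C7, 0.43. The two heavy-atom bonds show a bond order of 1.41 for C7-O6 at the transition state and a bond order of 0.91 for B9-N5.

What about the charges on the heavy atoms? On boron we set B9 with a charge of -0.36 e at the reactant end of the path beside B9 with a charge of -0.18 e at the transition state. On oxygen we set O6 with a charge of -0.36 e at the reactant end of the path beside O6 with a charge of -0.54 e at the transition state.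

How far has each bond come at the saddle point? H9-C7 has made 45% of its change in bond order, and B9-H9 has made 47% of its change in bond order. H5-O6 has made 27% of its change in bond order, and H5-N5 has made 27% of its change in bond order. The four forming and breaking bonds have made 36% of their change in bond order on average. The blind forecast that the transition state would be central does not hold: the transition state is early.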